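What did the forecaster think on seeing the structures? Here they are: `C(C)c1cc([c:3](nc1C)[O-:7])[C@](C(F)(F)F)(OCC1CC1)C#CC1CC1.C[CH2:4][Br:6]>>C([C@](C#CC1CC1)(OCC1CC1)c1[c:3]([O:7][CH2:4]C)nc(c(c1)CC)C)(F)(F)F.[Br-:6]`. The step is a halide displacement at carbon by an aryloxide.

I read the drawing before anything else. O7 sits on C3, a ring carbon next to the ring nitrogen. The substrate is the anion that carries O7. The bromoethane carries Br6 on its methylene carbon, C4. O7-C4 forms. C4-Br6 breaks. Bromide is the second product.

Now the forecast, one step at a time. The forecaster thought of a single backside displacement at a primary carbon. It reasoned that O7 would attack C4 from the side opposite Br6. The forecaster reasoned that the charge on O7 would be poorly stabilised with nothing around the anion. It reasoned that the ring nitrogen and the ring would share this charge. The forecaster thought the carbon bearing the trifluoromethyl group would pull further density away. That should make O7 a weaker nucleophile, and the forecaster expected a real barrier. The methyl group on C4 should raise that barrier a little. The quaternary centre next to C3 might shield one side of the oxygen. The forecaster thought the oxygen could turn its lone pair toward the nitrogen side. It reasoned that the partners would be bound before the climb, and that this binding would add to the barrier. At the saddle point the forecaster expected a stretched C4-Br6 and a long O7-C4. The forecaster concluded with one figure for the barrier and one length for each of these two bonds.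

Now I turn to the calculation. A neural network potential named OrbMol v2 yielded both energies and geometries. Values are gas-phase free energy (low modes after Grimme, at 298 K and 1 atm), counted from the complex of both partners, where nothing else is named.

I take the height of the step. The computation gives a barrier of 13.7 kcal/mol. The blind guess of 14.0 kcal/mol for the barrier ended up 0.3 kcal/mol too high. The barrier belongs to one starting conformer.

Next I go to the bonds. GFN2-xTB yielded both the charges and the Wiberg bond orders. The saddle point shows an O7-C4 bond order of 0.29 in the transition state and a C4-Br6 bond order of 0.52. The oxygen's bond to its ring counts too, with a C3-O7 bond order of 1.36. I check the two partners: the substrate has given up charge at the saddle point, and the bromoethane has taken up charge at the saddle point.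

Lengths come last. Two pictures describe the forming bond: O7-C4 at 1.45 Å at the path's end, and O7-C4 at 2.07 Å at the transition state. The forecast of 2.03 Å for O7-C4 was 0.04 Å too short.

Two pictures describe the breaking bond as well: C4-Br6 at 1.99 Å in the path's first minimum, and C4-Br6 at 2.46 Å at the saddle. The forecast of 2.35 Å for C4-Br6 lay 0.11 Å too short. The potential imitates ωB97M-V in def2-TZVPD.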